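We begin with the bonds, and we put them on the board: `[RhH:4]<-1(<-[CH2:1]=[CH:2]1c1c([C@H]2[C@H](O)[C@H](O)[C@@H](CO)O2)ccnc1C(N)=O)(<-[P](C)(C)C)(<-[C-]#[O+])<-[C-:5]#[O+]>>[Rh:4](<-[P](C)(C)C)([C@H:2](c1c(nccc1[C@@H]1O[C@@H]([C@@H](O)[C@H]1O)CO)C(=O)N)[CH3:1])(<-[C-]#[O+])<-[C-:5]#[O+]`. In the drawing C1-H4 forms while Rh4-H4 and Rh4-C1 break. The change drawn is an insertion of an alkene into a rhodium-hydrogen bond that gives the branched alkyl. Everything we quote at this board comes from one source. Energies and geometries rest on a neural network potential, OrbMol v2.

Now we read the metal. In the starting complex Rh4 holds trimethylphosphine and two carbon monoxide ligands, and H4 sits on the metal too, while C1 and C2 together hold it side-on. C1 is the terminal carbon of the alkene, and it ends as a methyl group. C2 carries a six-membered aromatic ring with one nitrogen, and it ends bonded to Rh4 alone. On that ring, the neighbouring carbon on one side bears a carboxamide, which sits next to the ring nitrogen. The neighbouring carbon on the other side bears a five-membered ring containing one oxygen, with two hydroxyl groups and a hydroxymethyl group on it. All of this rides along while H4 moves from the metal to C1.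

The drawing leaves several things open, and we write them up as questions. How does the alkene sit relative to H4 at the outset? How far has H4 travelled at the top? What happens to the alkene carbons, and does the carbon monoxide ligand at C5 respond?

The alkene starts turned across the bond from Rh4 to H4 and must line up on the way. Rh4-H4 goes from 1.57 Å at the outset to 1.61 Å at the top, and at the top C1-H4 is 1.63 Å, at the finish 1.09 Å. Rh4-C1 is 2.23 Å at the top, and at the top Rh4-C2 stands at 2.16 Å. At the top C2-C1 is 1.43 Å; it is 1.40 Å at the outset and 1.53 Å at the finish. At the top the angle C2-Rh4-H4 comes to 77°, and the angle Rh4-H4-C1 is 87° at the top. At the outset Rh4-C5 is 1.93 Å, at the top 1.96 Å.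

We still need the correction behind the numbers. OrbMol v2 approximates ωB97M-V/def2-TZVPD; a small network trained at that level on similar steps corrected the electronic energies. We turn to the energies. Gas-phase electronic energy is meant, measured from the first minimum. The path climbs to a saddle point 19.5 kcal/mol above the start. The barrier rests on a single initial conformer. The step ends 1.6 kcal/mol below its start, and from the finish we read an activation barrier of 21.1 kcal/mol for the way back. Zero-point energy is not part of the electronic energies, and a hydrogen moves in this step. One arrangement of the ligands was computed. We close the board with the limits of the calculation. The other steps of the cycle were not computed.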